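Study notes on one step, kept plain for rereading. What sits where, straight from the drawing: `C/[C-:3]=C(\N)[N+:1](C)(C)[CH2:4]C>>C/[C:3](=C(\N)[N:1](C)C)[CH2:4]C`. On the left, C3 carries a formal negative charge and a methyl group, and it is double-bonded to a carbon that has no label. That unlabelled carbon holds two nitrogens: an amino group and N1. N1 carries a formal positive charge and four carbon substituents: the unlabelled carbon, two methyl groups and an ethyl group. The ethyl group is bonded to N1 through its methylene carbon, C4. The two charged atoms, C3 and N1, are both joined to the same unlabelled carbon, and the molecule as a whole is neutral. As drawn, C4 reaches C3 only through N1 and the unlabelled carbon.

On the right, N1 has no formal charge and keeps its two methyl groups. C3 has no formal charge either; it keeps its methyl group and now holds the ethyl group through C4. The amino group stays on its carbon, and the double bond is drawn in the same place on both sides. Two bonds change: C4-N1 breaks and C4-C3 forms. The ethyl group has moved from a nitrogen to a carbon, and both formal charges are gone.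

Open questions to carry along. Where on the path does the transition state lie? How high is the climb to it? Do the two bonds change together or one after the other? And what energy separates the two ends of the path?

Bookkeeping, once: energies are given in electronic energy at B3LYP-D3(BJ)/def2-SVP in the gas phase, unless something else is named, and a barrier is counted from the minimum at the reactant end of the path. Bond orders are Wiberg bond orders in the IAO basis.

Where does the transition state lie? The transition state comes at 36% of the stretch of the path in which the bonds change, and judged by how far the bond changes have come, the transition state is central. The path runs in one stage.

At the transition state the atom to look at is C4, the methylene carbon, with its two partners N1 and C3: at 36% of the stretch of the path in which the bonds change the electronic energy at B3LYP-D3(BJ)/def2-SVP in the gas phase is 32.1 kcal/mol above the minimum at the reactant end of the path, with C4-C3 at 2.40 Å (bond order 0.40), C4-N1 at 2.04 Å (0.44).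

How high is that climb? The step's height comes out as a barrier of 32.1 kcal/mol in electronic energy above the minimum at the reactant end of the path at B3LYP-D3(BJ)/def2-SVP in the gas phase. Beside it stands a barrier of 39.0 kcal/mol in electronic energy above the minimum at the reactant end of the path at ωB97M-V/def2-TZVP//B3LYP-D3(BJ)/def2-SVP in the gas phase.

Back to the two bonds: do they change together or one after the other? C4-C3 is half changed at 45% of the stretch of the path in which the bonds change, and C4-N1 is half changed at 34% of that stretch.

Next stop on the path: C4 again, with the same two partners, N1 and C3: at 98% of the stretch of the path in which the bonds change the electronic energy at B3LYP-D3(BJ)/def2-SVP in the gas phase is 23.5 kcal/mol below the minimum at the reactant end of the path, with C4-C3 at 1.89 Å (bond order 0.92), C4-N1 at 2.50 Å (0.02). The point at 98% of that stretch is not the path's end: its energy stands 48.2 kcal/mol above the minimum at the product end of the path. For the step as a whole, the calculation gives a reaction energy of -71.7 kcal/mol in electronic energy between the minima at the two ends of the path at B3LYP-D3(BJ)/def2-SVP in the gas phase.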